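`COC(=O)Cc1cc[n:5]cc1.C[C:2](=[O:6])[O:9][OH:7]`

Notes to self, read from the drawing. N5 is a bare ring nitrogen between two ring carbons, and the ring carbon opposite it carries a methylene that leads to the methyl ester. In the other molecule, O7 carries H7 and is bonded to O9. O9 sits on C2, which also has the double-bonded O6 and a methyl group.

The step as drawn: `COC(=O)Cc1cc[n:5]cc1.C[C:2](=[O:6])[O:9][OH:7]>>COC(=O)Cc1cc[n+:5]([O-:7])cc1.C[C:2]([OH:6])=[O:9]`. As drawn, from left to right, this step is an oxidation of a pyridine at nitrogen to its N-oxide by a peracid.

Reading the two sides, N5-O7 and H7-O6 form, while O7-H7 and O7-O9 break. C2-O6 drops to a single bond, and O9-C2 rises to a double bond.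

The forecaster expected N5 to behave like the nitrogen of plain pyridine because the side chain should neither donate nor withdraw strongly. It reasoned that the cost of stretching the oxygen-oxygen bond would govern the barrier. The forecaster thought the proton shift would pay back part of that cost. The forecaster judged that a weak oxygen-oxygen single bond would give way to a strong nitrogen-oxygen bond. It concluded that the new oxygen-hydrogen bond of the carboxylic acid should help carry the step downhill.

So how high is the saddle point? For the numbers, unless something else is named, an energy here is an electronic energy at ωB97M-V/def2-TZVP on geometries from B3LYP-D3(BJ)/def2-SVP in the gas phase and a barrier is counted from the separated molecules. The calculation starts from a barrier of 22.5 kcal/mol in electronic energy above the separated molecules at ωB97M-V/def2-TZVP//B3LYP-D3(BJ)/def2-SVP in the gas phase. On the climb: the blind forecast of 15.0 kcal/mol for the barrier in electronic energy above the separated molecules at ωB97M-V/def2-TZVP//B3LYP-D3(BJ)/def2-SVP in the gas phase was 7.5 kcal/mol too low.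

Now through the kinds of energy. Zero-point energy comes first: going from electronic energy to electronic energy with zero-point energy at B3LYP-D3(BJ)/def2-SVP in the gas phase moves the barrier, counted from the separated molecules, by 0.4 kcal/mol: the two values count as about the same. Enthalpy is next: going from electronic energy to enthalpy at B3LYP-D3(BJ)/def2-SVP in the gas phase moves the barrier, counted from the separated molecules, by 0.3 kcal/mol: the two values count as about the same. The harmonic free energy then stands at a barrier of 32.3 kcal/mol in free energy (harmonic, 1 atm) above the separated molecules at ωB97M-V/def2-TZVP//B3LYP-D3(BJ)/def2-SVP in the gas phase.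

Grimme's treatment of low modes gives each vibration an entropy between that of a harmonic oscillator and that of a free rotor, closer to the rotor the softer the vibration, while zero-point energy and enthalpy stay harmonic. With that treatment, the computed value is a barrier of 34.4 kcal/mol in free energy (low modes after Grimme, 1 atm) above the separated molecules at ωB97M-V/def2-TZVP//B3LYP-D3(BJ)/def2-SVP in the gas phase.

The standard state is the last switch. The harmonic treatment there comes to a barrier of 30.4 kcal/mol in free energy (harmonic, 1 M) above the separated molecules at ωB97M-V/def2-TZVP//B3LYP-D3(BJ)/def2-SVP in the gas phase. Grimme's treatment there comes to a barrier of 32.5 kcal/mol in free energy (low modes after Grimme, 1 M) above the separated molecules at ωB97M-V/def2-TZVP//B3LYP-D3(BJ)/def2-SVP in the gas phase.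

Where does the step lead? The path ends with a -29.1 kcal/mol reaction energy in electronic energy between the minima at the two ends of the path at B3LYP-D3(BJ)/def2-SVP in the gas phase. The calculation also has a -26.9 kcal/mol reaction energy in electronic energy between the minima at the two ends of the path at ωB97M-V/def2-TZVP//B3LYP-D3(BJ)/def2-SVP in the gas phase. The step closes with a -21.3 kcal/mol reaction energy in electronic energy between the separate, relaxed molecules of the two sides at ωB97M-V/def2-TZVP//B3LYP-D3(BJ)/def2-SVP in the gas phase. The blind forecast of -52.0 kcal/mol for the reaction energy in electronic energy between the separate, relaxed molecules of the two sides at ωB97M-V/def2-TZVP//B3LYP-D3(BJ)/def2-SVP in the gas phase was 30.7 kcal/mol too low.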